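`C[C:4]#[N+:1][O-:6].FC(F)(F)/[N:8]=[CH:2]/c1ccccc1`

What does putting vinyl in place of methyl on C4 actually do to the transition state of this ring closure?

Good question, and it helps to read the molecules before any energy appears. Here is the methyl member as drawn: `C[C:4]#[N+:1][O-:6].FC(F)(F)/[N:8]=[CH:2]/c1ccccc1>>C[C:4]1=[N:1][O:6][C@H:2](c2ccccc2)[N:8]1C(F)(F)F`. The vinyl member keeps the partner `FC(F)(F)/N=C/c1ccccc1` and has `C=C[C:4]#[N+:1][O-:6]` in place of `C[C:4]#[N+:1][O-:6]`. The group on C4 is the one thing that differs.

Now follow the labels. In the molecule that carries the varied group, C4 is bonded to N1 and N1 to O6, a chain of three atoms with a formal positive charge on N1 and a formal negative charge on O6. In the partner, N8 is double-bonded to C2; C2 carries the phenyl ring and N8 carries the trifluoromethyl group. The two ends of the chain meet the two ends of that double bond. Two bonds form, C4-N8 and O6-C2. N8-C2 drops to a single bond, and C4-N1 goes from triple to double as drawn. The product ring holds five atoms: C4, N1, O6, C2 and N8.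

Where does the change sit? Directly on C4, an atom that takes on a new bond. O6, the other reacting end of the chain, lies two bonds away from C4. Three things are open. Does the barrier change, and in which direction? Does C4-N8, the bond at the changed atom, look different at the transition state? And what of O6-C2, at the other end?

Take the barrier. Energies are given in electronic energy at ωB97M-V/def2-TZVP//B3LYP-D3(BJ)/def2-SVP in the gas phase, unless something else is named, and a barrier is counted from the separated molecules. Between the two members, from the vinyl member to the methyl member the barrier in electronic energy above the separated molecules at ωB97M-V/def2-TZVP//B3LYP-D3(BJ)/def2-SVP in the gas phase goes down by 1.1 kcal/mol, from 11.1 kcal/mol to 10.0 kcal/mol.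

Next come the transition states, bond by bond, beginning at the atom that was changed. Bond orders are Wiberg bond orders in the IAO basis, at B3LYP-D3(BJ)/def2-SVP. Ask about C4-N8 and about the progress of the two forming bonds, and the calculation finds that the two members are about the same in the C4-N8 distance and the mean share of their change in bond order that the two forming bonds have made, all at the transition state. Then comes O6-C2, at the other end of the chain, where O6-C2 at the transition state of the vinyl member, 2.27 Å, is longer than that bond at the transition state of the methyl member, 2.21 Å.

How evenly do the two new bonds change? Within the methyl member, C4-N8 and O6-C2 are about equally far along at the transition state of the methyl member. Across the pair, the synchronicity at the transition state of the methyl member, 0.92, is larger than that at the transition state of the vinyl member, 0.83. And where on the path do these saddle points stand? Here the transition state is early in both members.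

Where does the step end? For the products, the reaction energy in electronic energy between the separate, relaxed molecules of the two sides at ωB97M-V/def2-TZVP//B3LYP-D3(BJ)/def2-SVP in the gas phase for the methyl member, -40.1 kcal/mol, is lower than that for the vinyl member, -38.0 kcal/mol. The barrier has a second reading too, and there the barrier in electronic energy above the separated molecules at B3LYP-D3(BJ)/def2-SVP in the gas phase for the vinyl member, 7.2 kcal/mol, and that for the methyl member, 6.6 kcal/mol, are about the same.

Does the O6-C2 distance at the transition state go along with the barrier here?

In this pair the lower barrier in electronic energy above the separated molecules at ωB97M-V/def2-TZVP//B3LYP-D3(BJ)/def2-SVP in the gas phase goes with the shorter O6-C2 distance at the transition state.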